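Question: for the ring closure `[N-:9]=[N+:2]=[O:1].COC(=O)[C:4]1=[CH:7]C(=O)C=CC1=O>>COC(=O)[C@@:4]12C(=O)C=CC(=O)[C@@H:7]1[O:1][N:2]=[N:9]2`, what did a forecast from the structures alone say about the barrier, the lengths of the two new bonds and the position of the transition state, and what does the calculation give for each?

The forecaster thought at once of a cycloaddition in which a three-atom unit closes onto one double bond of the ring. The structures as drawn say this much: partner A is `[N-:9]=[N+:2]=[O:1]`, which bears O1, N2 and N9, and partner B is `COC(=O)[C:4]1=[CH:7]C(=O)C=CC1=O`, which bears C4 and C7. The bond O1-C7 forms and the bond N9-C4 forms, so a new five-membered ring is fused onto the six-membered ring of partner B. C4 carries the ester group and C7 carries a hydrogen. Both carbons stand next to a ring ketone.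

The forecaster reasoned that partner A should be a reluctant reagent for such a closure. It reasoned that the molecule is inert and that its frontier orbitals would suit few partners. The new carbon-oxygen bond was thought to be weak against what is given up. The forecaster argued that the two ring ketones and the ester group should make the double bond electron-poor, and that this should trim the barrier while the step should still be hard. On the lengths, the forecaster pictured the terminal nitrogen as the nucleophilic end and mistook C4 for the more electrophilic carbon (which is really C7, β to both the ester and a ring ketone), so the nitrogen-carbon bond was expected to be the further developed of the two. The oxygen end was expected to trail at a longer distance, since the forecaster judged it less nucleophilic and, by the same mistake about the two carbons, judged C7 less activated. The forecaster reasoned that bonding at one end and a lack of it at the other should place the saddle point in the middle of the path, and it reasoned likewise from an expected moderate release of energy.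

Now the geometry of the saddle point, where the reacting atoms form a ring of five atoms and a carbonyl group is turned s-cis to the reacting double bond beside it. On the oxygen side the optimised structure has O1-C7 at 1.92 Å at the transition state, against O1-C7 at 1.45 Å at the product end of the path. The blind forecast of 2.30 Å for O1-C7 at the transition state was 0.38 Å too long. On the nitrogen side the same structure shows N9-C4 at 2.00 Å, and the finished bond is N9-C4 at 1.49 Å at the product end of the path. For this distance, the blind forecast of 2.02 Å for N9-C4 at the transition state was 0.02 Å too long, which counts as a hit.

The next question is how the two bonds stand in bond order. A word on definitions: charges are IAO charges and bond orders are Wiberg bond orders in the IAO basis, at B3LYP-D3(BJ)/def2-SVP. In the calculation the bond order of O1-C7 at the transition state, 0.44, and that of N9-C4, 0.45, are about the same. The course of the path belongs here too: the path runs in one stage, and along the path O1-C7 and N9-C4 change together. The measure of this is a synchronicity of 0.99 at the transition state. The bonds inside the two partners have responded as well, with O1-N2 with a bond order of 1.35 at the transition state, N9-N2 with a bond order of 2.09 and C7-C4 with a bond order of 1.31. As to how far the new bonds have come, on average the two forming bonds stand at 48% of their change in bond order. Where the saddle point lies on the path: the blind forecast that the transition state would be central holds: the saddle point is central.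

How high is the climb? For the energies, what follows is electronic energy at ωB97M-V/def2-TZVP on geometries from B3LYP-D3(BJ)/def2-SVP in the gas phase wherever nothing else is named, with each barrier counted from the separated molecules. The cost can be split between the partners: the 38.6 kcal/mol of electronic energy to distort partner A, the 11.2 kcal/mol of electronic energy to distort partner B and the electronic interaction energy of -23.7 kcal/mol between them add up to the barrier of 26.1 kcal/mol in electronic energy above the separated molecules at B3LYP-D3(BJ)/def2-SVP in the gas phase. Across the whole step the computed balance is a reaction energy of -0.5 kcal/mol in electronic energy between the separate, relaxed molecules of the two sides at ωB97M-V/def2-TZVP//B3LYP-D3(BJ)/def2-SVP in the gas phase. The answer to the question of height is a 29.6 kcal/mol barrier in electronic energy above the separated molecules at ωB97M-V/def2-TZVP//B3LYP-D3(BJ)/def2-SVP in the gas phase. Set against this number, the blind forecast of 27.0 kcal/mol for the barrier in electronic energy above the separated molecules at ωB97M-V/def2-TZVP//B3LYP-D3(BJ)/def2-SVP in the gas phase was 2.6 kcal/mol too low.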